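`COC(=O)[c:11]1[n:6][cH:10][cH:1][n:8][n:7]1.CS(=O)(=O)[C:4](C)=[CH2:3]`

I start with the drawing. The six-membered ring of the first partner holds three nitrogens: N6, N7 and N8. C11 carries the ester group and sits between N6 and N7. C1 carries one hydrogen and sits between C10 and N8. In the alkene, C3 is a bare methylene end. C4 carries a methyl group and a methylsulfonyl group. Here is the reaction as drawn: `COC(=O)[c:11]1[n:6][cH:10][cH:1][n:8][n:7]1.CS(=O)(=O)[C:4](C)=[CH2:3]>>COC(=O)[C@@:11]12[N:6]=[CH:10][C@@H:1]([N:8]=[N:7]1)[C@@:4](C)(S(C)(=O)=O)[CH2:3]2`.

As drawn, from left to right, this step is a Diels-Alder reaction of an azine with an alkene.

I commit to the bookkeeping. Two bonds form: C11-C3 and C1-C4. C3-C4 drops to a single bond. The adduct is bicyclic, and C11 and C1 are its bridgeheads. One bridge is N7 and N8, a second is N6 and C10, and the third is C3 and C4.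

Now the forecast from the structures alone. The forecaster reasoned that C11 should be the most electrophilic carbon of the ring. The forecaster expected C3 to be the natural site of first contact. It reasoned that C4 should bond slowly because its two groups would hinder it and the sulfonyl group would withdraw density. The forecaster concluded that C11-C3 would form clearly before C1-C4. The forecaster judged the two partners to be mismatched. It argued that this mismatch and the cost of a quaternary centre at C4 should push the barrier up. It expected a central transition state. It pictured a path in one stage, with no plateau on the way to the adduct.

I walk the path now. I need a measure for the bonds. The bond orders are of Wiberg's kind, in the IAO basis. I need a measure for the energies as well. Energies are given in electronic energy at B3LYP-D3(BJ)/def2-SVP in the gas phase, unless something else is named, and a barrier is counted from the complex of the two partners.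

My eye goes to C11 and C3, then to C1 and C4. 26% into the stretch of the path in which the bonds change, the electronic energy at B3LYP-D3(BJ)/def2-SVP in the gas phase stands at 18.9 kcal/mol above the complex of the two partners; C11-C3 is 2.41 Å long (bond order 0.13), C1-C4 is 2.46 Å long (0.12).

Where does the transition state lie? The transition state comes at 54% of the stretch of the path in which the bonds change.

I stop there and look at the same two pairs of atoms, C11 with C3 and C1 with C4. 54% into the stretch of the path in which the bonds change, the electronic energy at B3LYP-D3(BJ)/def2-SVP in the gas phase stands at 25.4 kcal/mol above the complex of the two partners; C11-C3 is 2.12 Å long (bond order 0.40), C1-C4 is 2.14 Å long (0.39).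

How high is the climb? The calculation gives a barrier in electronic energy above the complex of the two partners at ωB97M-V/def2-TZVP//B3LYP-D3(BJ)/def2-SVP in the gas phase that comes to 26.8 kcal/mol. Beside it stands a barrier in electronic energy above the complex of the two partners at B3LYP-D3(BJ)/def2-SVP in the gas phase that comes to 25.4 kcal/mol. The blind forecast of 24.0 kcal/mol for the barrier in electronic energy above the complex of the two partners at B3LYP-D3(BJ)/def2-SVP in the gas phase came out 1.4 kcal/mol too low, which counts as a hit.

The blind forecast that the transition state would be central holds: the two forming bonds have made 42% of their change in bond order at the transition state, on average: by that measure (under 40% early, over 60% late) it is central; where it lies on the way, in per cent of the stretch, is another measure.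

Do C11-C3 and C1-C4 change one after the other? The blind forecast that C11-C3 would change before C1-C4 along the path does not hold: along the path C11-C3 and C1-C4 change together. At the transition state, C11-C3 and C1-C4 are about equally far along.

As for the shape of the path, the blind forecast that the path would run in one stage holds: along the path the bonds change in one stage.

I finish with the energy balance. The point at 54% of the stretch of the path in which the bonds change is not the path's end: its energy stands 32.2 kcal/mol above the minimum at the product end of the path. The step shows a -6.8 kcal/mol reaction energy in electronic energy between the minima at the two ends of the path at B3LYP-D3(BJ)/def2-SVP in the gas phase. For steps of this kind the more reliable ωB97M-V/def2-TZVP puts the reaction energy about 6 kcal/mol lower than B3LYP-D3(BJ)/def2-SVP does, which would make it about -13 kcal/mol for this step.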